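`O=[N+]([O-])c1ccc([C:2]2=[CH:5][CH:1]=[CH:8]C[CH2:4]2)cc1`

The bond to be made is H4-C8 and the bond to be broken is H4-C4, in the reaction `O=[N+]([O-])c1ccc([C:2]2=[CH:5][CH:1]=[CH:8]C[CH2:4]2)cc1>>O=[N+]([O-])c1ccc([C:2]2=[CH:4]C[CH2:8][CH:1]=[CH:5]2)cc1`. As drawn, from left to right, this step is a [1,5]-sigmatropic hydrogen shift. The reactant is a cyclohexadiene carrying a para-nitrophenyl group on C2. Its ring has six carbon atoms, in the order C2, C5, C1, C8, an unlabelled methylene carbon and C4. The two ring double bonds, C2-C5 and C1-C8, are conjugated through the single bond C5-C1, and C2 is a terminus of this diene. C2 bears the aryl group and no hydrogen, while C5, C1 and C8 each bear one hydrogen. C4 is a methylene carbon, bonded to C2, to the unlabelled methylene carbon and to two hydrogens, one of which is H4. The hydrogen H4 leaves C4 and ends on C8, and these two atoms are both bonded to the unlabelled methylene carbon, which has no bond on the list of changes. Along the chain of carbons from C4 to C8, each bond between neighbours changes its order. C4-C2 rises to a double bond, C2-C5 drops to a single bond, C5-C1 rises to a double bond, and C1-C8 drops to a single bond. The nitro group and the aryl ring carry no bond change. The product is a new cyclohexadiene with its double bonds at C4-C2 and C5-C1: C8 is now a methylene carbon holding the former H4, C4 bears one hydrogen, and C2 is an inner carbon of the diene, still bearing the aryl group. On geometries from B3LYP-D3(BJ)/def2-SVP throughout: electronic energies in the gas phase, with barriers from the reactant at its lowest located minimum. 44.7 kcal/mol at B3LYP-D3(BJ)/def2-SVP, 45.2 kcal/mol at B3LYP-D3(BJ)/def2-TZVP: this step's barrier moves by +0.5 kcal/mol between the two. Eight of ten of the 502 steps of its class computed alike show a move between +0.7 kcal/mol and +1.9 kcal/mol, with a median of +1.4 kcal/mol: this step lies under the lower end of that span. A next step of this class computed alike: its barrier at B3LYP-D3(BJ)/def2-SVP plus the class's median, give or take 0.7 kcal/mol, is what to expect at B3LYP-D3(BJ)/def2-TZVP: it held in eight of ten or more of these steps. For this step the sum did not come within the allowance: 46.1 kcal/mol, 0.9 kcal/mol from its barrier at B3LYP-D3(BJ)/def2-TZVP.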